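`C[C@:7]1([CH:6]=O)[CH:3]=[CH:9][CH:4]=[C:2]1c1ccc(Cl)cc1>>C[C:7]1=[C:2](c2ccc(Cl)cc2)[CH:4]=[CH:9][C@@H:3]1[CH:6]=O`

`C[C@@:7]1([CH:6]=O)[CH:3]=[CH:9][CH:4]=[C:2]1Cl>>C[C:7]1=[C:2](Cl)[CH:4]=[CH:9][C@H:3]1[CH:6]=O`

The pair shown is made of two reactions of a single class: from left to right as drawn, a [1,5]-sigmatropic shift of an acyl group around a cyclopentadiene ring each time.

What stays the same in both reactions is the ring and the bond change drawn on it. On the left-hand side, in the 4-chlorophenyl member and the chloro member alike, the five-membered ring runs C7, C3, C9, C4, C2. C7 is the saturated ring carbon; it bears a methyl group and the formyl group, whose carbon is C6, and the ring double bonds are C3-C9 and C4-C2. On the right-hand side stands a cyclopentadiene of the same five ring atoms, in which C3 is the saturated carbon and bears the formyl group, while C7, still carrying its methyl group, is a double-bonded ring carbon. The right-hand side has the bond C6-C3, which the left-hand side lacks; the bond C6-C7 is gone. Between the two sides, C7-C2 rises to a double bond and C9-C4 rises to a double bond, while C3-C9 drops to a single bond and C4-C2 drops to a single bond. The one group that is changed stands on C2 on both sides: a 4-chlorophenyl group in the 4-chlorophenyl member, a chlorine atom in the chloro member. C2 is itself an atom whose ring bonds change, and it is bonded to C7, the carbon that holds C6 on the left-hand side. From C3, the carbon that holds C6 on the right-hand side, the group's carbon C2 stands two bonds off, through C7.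

Reactants and products keep the structures optimised at B3LYP-D3(BJ)/def2-SVP, at whichever level their energy is computed; right-hand side less left-hand side, taken between the reactant and the product, each at its lowest located minimum: that is either member's reaction energy; the four reaction energies are electronic energies, computed for the gas phase; which member has the lower, that is the more negative, reaction energy is said only for differences above 1.0 kcal/mol. The 4-chlorophenyl member's reaction energy at M06-2X/def2-TZVP amounts to 0.4 kcal/mol, the chloro member's to -1.7 kcal/mol; the chloro member's reaction energy is the lower of the two, by 2.1 kcal/mol. The reaction energies at ωB97M-V/def2-TZVP are 0.3 kcal/mol (the 4-chlorophenyl member) and -1.6 kcal/mol (the chloro member); the chloro member's reaction energy is the lower of the two, by 1.9 kcal/mol. The difference, the chloro member's reaction energy less the 4-chlorophenyl member's, is what a formal exchange would cost or give: the chloro member's reaction forwards together with the 4-chlorophenyl member's backwards. As the level changes, the 4-chlorophenyl member's reaction energy shifts by -0.1 kcal/mol, the chloro member's by +0.1 kcal/mol; that takes the difference from -2.1 kcal/mol to -1.9 kcal/mol: a change of 0.2 kcal/mol. For this class the count runs over 155 pairs, which draw on 129 reactions: a pair's difference changes by a median of 0.1 kcal/mol, against 0.2 kcal/mol for a reaction energy alone, both as sizes; in eight pairs out of ten the change is 0.3 kcal/mol or less; ranking is possible at M06-2X/def2-TZVP for 61 pairs: at ωB97M-V/def2-TZVP the ranking comes out the same in 58, opposite in none, too close to call in 3; that count includes this pair. For one more pair from the class, take the difference at ωB97M-V/def2-TZVP to be its value at M06-2X/def2-TZVP: within 0.3 kcal/mol of that value eight times out of ten; the lower member stays the lower in 58 of 61 pairs that can be ranked; the 0.1 kcal/mol of a difference compares with 0.2 kcal/mol for a reaction energy on its own: at least double; the accuracy of either level is not what these counts test. Held against that rule, this pair's difference changes by 0.2 kcal/mol, within the rule's 0.3 kcal/mol; and the chloro member keeps the lower reaction energy from M06-2X/def2-TZVP to ωB97M-V/def2-TZVP.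

How often such an estimate holds was counted on some computed cases of the class; for further cases it may hold less often.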